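What could the forecaster see, and what could it not? It saw the structures of the step, the bonds that change, the level and the medium. It saw no number from the calculation. The step as drawn is `C[C:4]1=[C:8](F)[CH2:2][C:3](=[O:5])[CH2:9]1>>C[C:4]([C:8](F)=[CH2:2])=[CH2:9].[C-:3]#[O+:5]`. As drawn, from left to right, this step is a cheletropic loss of carbon monoxide from a cyclic ketone to a diene.

What can be read off the drawing? The ring has five atoms: C4, C8, C2, C3 and C9. C4 carries a methyl group, C8 carries a fluorine, and these two carbons share the ring double bond. C2 and C9 are methylene carbons, and both are bound to C3, which carries O5 as its carbonyl oxygen. On the right of the arrow C3 and O5 stand apart as carbon monoxide, and C2 and C9 are the terminal carbons of the diene. So two bonds must break, C2-C3 and C9-C3. C2-C8 rises to a double bond, C4-C9 rises to a double bond, C3-O5 rises to a triple bond, and C8-C4 drops to a single bond. The drawing says where the atoms go. It leaves three things open: how high the barrier is, how long the two breaking bonds are at the transition state, and what that transition state looks like.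

The forecaster judged that neither substituent would take much off the cost of breaking two carbon-carbon bonds at once. It reasoned that the new diene and the carbon monoxide would give energy back only after the transition state. The forecaster thought the methyl group a mild donor and the fluorine a strong acceptor. It concluded that the two ends of the ring should be electronically different. The forecaster expected C2-C3 on the fluorinated side to run ahead of C9-C3 on the methyl side. It reasoned that the fluorine should stabilize the double-bond character building up at C2-C8 while C2-C3 stretched. The forecaster reasoned that bond breaking and the entropy gained on the product side would put the transition state about midway. It pictured both bonds clearly stretched and neither one severed.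

The cost comes first. The level is B3LYP-D3(BJ)/def2-SVP in the gas phase and the energies are given in free energy (harmonic, 1 M), unless something else is named; a barrier is counted from the minimum at the reactant end of the path. The calculation gives a 51.0 kcal/mol barrier in free energy (harmonic, 1 M) above the minimum at the reactant end of the path at B3LYP-D3(BJ)/def2-SVP in the gas phase. The blind forecast of 45.0 kcal/mol for the barrier in free energy (harmonic, 1 M) above the minimum at the reactant end of the path at B3LYP-D3(BJ)/def2-SVP in the gas phase lies 6.0 kcal/mol under the calculated value. And what separates the two ends of the step? Next comes a reaction energy in free energy (harmonic, 1 M) between the minima at the two ends of the path at B3LYP-D3(BJ)/def2-SVP in the gas phase that comes to 21.1 kcal/mol.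

Now the geometry, one bond at a time, beginning on the fluorinated side. The optimised structure has C2-C3 at 1.54 Å at the reactant end of the path and then C2-C3 at 2.14 Å at the transition state. The forecast of 2.25 Å for C2-C3 is 0.11 Å longer than the calculated value and counts as a hit. The methyl side shows C9-C3 at 1.54 Å at the reactant end of the path and then C9-C3 at 2.07 Å at the transition state. The forecast of 2.05 Å for C9-C3 is 0.02 Å shorter than the calculated value and counts as a hit. C2-C3 at the transition state, 2.14 Å, is longer than C9-C3, 2.07 Å.

Lengths are one measure; what of the bonding? The charges are IAO charges and the bond orders are of Wiberg's kind, in the IAO basis. The bond order of C2-C3 at the transition state, 0.40, and that of C9-C3, 0.44, are about the same. What is happening among the four carbons of the diene? They carry a bond order of 1.39 for C2-C8 at the transition state, a bond order of 1.37 for C4-C9 and a bond order of 1.36 for C8-C4. The leaving fragment has a bond order of 2.24 for C3-O5. And the carbon that leaves? Its charge appears as C3 with a charge of 0.40 e at the reactant end of the path and then C3 with a charge of 0.21 e at the transition state.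

Does the path pause anywhere? The path runs in one stage. For the two breaking bonds the calculation finds a synchronicity of 0.97 at the transition state. C2-C3 and C9-C3 are about equally far along at the transition state: C2-C3 stands at 58% of its change in bond order at the transition state, and C9-C3 stands at 54% of its change in bond order.

One question remains, the look of the whole structure. The two breaking bonds have made 56% of their change in bond order on average. The blind forecast that the transition state would be central holds: this is a central transition state.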